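A: Take `[C@H]12CC[C@]3(C)[C@@H](O)CC[C@H]3[C@@H]1CCc1c2c[c:2]c(/c(c1)=N\C)OC[CH:5]=[CH2:4]>>C[C@@]12CC[C@@H]3c4c[c:2]5c(OC[CH:5][CH2:4]5)/c(cc4CC[C@H]3[C@@H]2CC[C@@H]1O)=N\C`. The seven-membered ring carries C2, which bears no hydrogen and holds the radical. The next ring atom carries the oxygen of the allyl ether, and the atom beyond that carries the methyl imine group. In the allyl group, C5 is the inner alkene carbon and C4 the terminal methylene.

B: Which bonds change?

A: C4-C2 forms, and C4-C5 becomes a single bond. The drawn product has its radical on C5. In kind, the step is a six-membered ring closure by an aryl radical on an allyl group.

B: What would one expect from the structures alone?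

A: The forecaster reasoned that the radical lies in an in-plane orbital and should be highly reactive. It argued that a weak pi bond would give way to a strong carbon-carbon sigma bond, so the transition state should be early with a long forming bond. Attack at the unsubstituted terminal carbon should be easy. The short tether would have to bend toward the proper angle at C4, and the forecaster judged this awkward.

B: How long are the two bonds at the transition state?

A: The computed structure shows C4-C2 at 2.29 Å in the transition state, beside C4-C5 of length 1.34 Å in the transition state. The forecast of 2.30 Å for C4-C2 lay 0.01 Å too long.

B: And the pictures on either side?

A: The calculation finds a C4-C5 length of 1.32 Å at the start of the path and C4-C5 measuring 1.48 Å at the path's end. The new ring has C4-C2 at 1.52 Å at the end of the path.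

B: How large is the barrier?

A: The origin of structures and energies is OrbMol v2, a neural network potential. The zero is the path's first minimum, in gas-phase electronic energy. For this closure the calculation arrives at a barrier that comes to 8.5 kcal/mol. The blind forecast of 7.5 kcal/mol for the barrier ended up 1.0 kcal/mol too low. A single initial conformer stands behind the barrier.

B: And the energy of the product?

A: The step comes with a -31.8 kcal/mol reaction energy between the two end minima. The potential approximates ωB97M-V/def2-TZVPD.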